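The methoxymethyl member: `COC[C@H:5]1[CH:9]=[CH:4][CH2:1][N:3]=[N:2]1>>COC/[CH:5]=[CH:9]\[CH:4]=[CH2:1].[N:3]#[N:2]`

The 3-furyl member: `c1cc([C@@H:5]2[CH:9]=[CH:4][CH2:1][N:3]=[N:2]2)co1>>c1cc(/[CH:5]=[CH:9]\[CH:4]=[CH2:1])co1.[N:2]#[N:3]`

As drawn, from left to right, either reaction is a retro-Diels-Alder loss of dinitrogen from a 3,6-dihydropyridazine to a diene.

The group on C5 is the single change between the two structures. The methoxymethyl member carries a methoxymethyl group there, joined through its methylene carbon. The 3-furyl member carries a furan ring there, joined through a ring carbon. Both reactants share a six-membered ring made of C5, C9, C4, C1, N3 and N2. A double bond joins N2 and N3, and another joins C9 and C4. C1 is a methylene carbon between C4 and N3, while C5 stands between N2 and C9 and bears one hydrogen and the varied group.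

In both members two bonds break, C5-N2 and C1-N3, and no bond forms between atoms that were apart. The ring opens and the two nitrogens leave as dinitrogen, with N3-N2 as its triple bond. In the carbon chain, C5-C9 rises to a double bond, C4-C1 rises to a double bond, and C9-C4 drops to a single bond. The varied group sits directly on a reacting atom, C5, at one end of the breaking bond C5-N2. The products are dinitrogen and a diene running C5, C9, C4, C1, with the varied group on C5 and a methylene end at C1.

The kind of energy and the medium stay the same throughout: electronic energy, in the gas phase; no lower barrier is named where the two lie within 1.0 kcal/mol; each structure is the one optimised at B3LYP-D3(BJ)/def2-SVP, whatever the level of its energy; either member's barrier starts from the reactant at its lowest located minimum.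

The barriers at B3LYP/def2-SVP are 15.7 kcal/mol for the methoxymethyl member and 8.9 kcal/mol for the 3-furyl member: the 3-furyl member has the lower barrier, by 6.8 kcal/mol.

At B3LYP-D3(BJ)/def2-SVP one finds a barrier of 15.6 kcal/mol for the methoxymethyl member and of 8.5 kcal/mol for the 3-furyl member: the two lie 7.1 kcal/mol apart, and the 3-furyl member has the lower barrier.

Going from B3LYP/def2-SVP to B3LYP-D3(BJ)/def2-SVP, the barrier of the methoxymethyl member moves by -0.1 kcal/mol, that of the 3-furyl member by -0.4 kcal/mol: the gap (the 3-furyl member's barrier less the methoxymethyl member's) goes from -6.8 kcal/mol to -7.1 kcal/mol and so moves by 0.3 kcal/mol.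

Across 315 counted pairs of 253 reactions in this class, barriers move by 0.4 kcal/mol in the median, gaps by 0.3 kcal/mol, each taken without its sign; in eight of ten pairs the gap moves by 0.8 kcal/mol at most; where the gap is called at B3LYP/def2-SVP, in 159 pairs, the order holds at B3LYP-D3(BJ)/def2-SVP in 128, turns in 1 and is too close to call in 30; this pair is one of those counted.

Where a further pair of the class comes in, the estimate of the gap at B3LYP-D3(BJ)/def2-SVP is the gap at B3LYP/def2-SVP, to within 0.8 kcal/mol in eight cases of ten; a barrier by itself moves by 0.4 kcal/mol in the median, more than a gap (0.3 kcal/mol) but less than twice as far; what is counted is what the change of level does to a pair's gap, not the error of either level.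

Worked on this pair: a move of 0.3 kcal/mol, within the allowance of 0.8 kcal/mol; the pair's order holds: the 3-furyl member has the lower barrier at B3LYP/def2-SVP and at B3LYP-D3(BJ)/def2-SVP.

How often such an estimate holds was counted on some computed cases of the class; for further cases it may hold less often.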